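`O=[C:8]=[CH2:7].N#C[C:3]#[CH:9]>>N#C[C:3]1=[CH:9][CH2:7][C:8]1=O` and `O=[C:8]=[CH2:7].COC[C:3]#[CH:9]>>COC[C:3]1=[CH:9][CH2:7][C:8]1=O`

The pair shown is made of two reactions of a single class: each time, from left to right as drawn, a [2+2] cycloaddition of a ketene with an alkyne to a cyclobutenone.

The single change between the two reactions is the group on C3: a cyano group in the cyano member, a methoxymethyl group in the methoxymethyl member. The left-hand side of each reaction holds two separate molecules: the ketene, with its methylene carbon C7 double-bonded to the carbonyl carbon C8, and a terminal alkyne, with C3 triply bonded to C9. The right-hand side holds one molecule, a four-membered ring of C3, C9, C7 and C8. Two bonds stand on the right-hand side that are absent on the left: C7-C9 and C8-C3. C7-C8 drops to a single bond, and the triple bond C3-C9 is a double bond in the ring. On each side the changed group is attached directly to C3, an atom whose bonds change.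

Lower means more negative or less positive, and a lower member is named only where the two differ by more than 1.0 kcal/mol; right-hand side less left-hand side, taken between the separate, relaxed molecules of the two sides: that is either member's reaction energy; structures are not part of the comparison: reactants and products are the gas-phase ones in both media; the reaction energies compared are electronic ones, from the single level B3LYP-D3(BJ)/def2-SVP.

Taken in the gas phase, the reaction energy is -40.2 kcal/mol in the cyano member's case and -42.4 kcal/mol in the methoxymethyl member's; the methoxymethyl member's reaction energy is the lower of the two, by 2.2 kcal/mol.

The cyano member has a reaction energy of -41.6 kcal/mol in a conductor-like polarizable continuum model of acetonitrile, the methoxymethyl member one of -41.6 kcal/mol, one and the same value to the tenth: no lower member is named.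

On paper, the methoxymethyl member's reaction forwards and the cyano member's backwards add up to an exchange, whose energy is the methoxymethyl member's reaction energy less the cyano member's.

As the medium changes, the cyano member's reaction energy shifts by -1.4 kcal/mol, the methoxymethyl member's by +0.8 kcal/mol: the difference goes from -2.2 kcal/mol to 0.0 kcal/mol, a change of 2.2 kcal/mol.

From 74 reactions of this class 83 pairs were formed and counted: a pair's difference changes by a median of 0.8 kcal/mol, against 0.8 kcal/mol for a reaction energy alone, both as sizes; in eight pairs out of ten the change is 1.8 kcal/mol or less; of 77 pairs with a lower member in the gas phase, that member is still the lower in the conductor-like model of acetonitrile in 72, the other one in none, and the call is too close in 5; this pair was itself counted for the class.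

On a further pair from this class, carry the difference in the gas phase over unchanged; eight times out of ten the difference in the conductor-like model of acetonitrile lies within 1.8 kcal/mol of that; the ranking is kept in 72 of 77 ranked pairs; here the difference is no steadier than a single reaction energy, whose median shift is 0.8 kcal/mol against 0.8 kcal/mol; the 1.8 kcal/mol reflects how the differences scatter, not how accurate the continuum model is.

This pair's own difference changes by 2.2 kcal/mol between the two settings, outside the rule's 1.8 kcal/mol; and a ranking is possible in the gas phase (the methoxymethyl member lower) but not in the conductor-like model of acetonitrile.

How often such an estimate holds was counted on some computed cases of the class; for further cases it may hold less often.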